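Look at what has to be made and broken in `[CH:7]#[N+:2][NH-:8].C/[CH:4]=[CH:3]\C1CCC1>>C[C@H:4]1[NH:8][N:2]=[CH:7][C@H:3]1C1CCC1`: the new bonds are C7-C3 and N8-C4. No bond is drawn as breaking outright, but C3-C4 drops to a single bond, and C7-N2 is drawn triple on the left and double on the right. The step drawn here, read from left to right, is a 1,3-dipolar cycloaddition of a nitrile imine to an alkene.

Now read the two partners atom by atom. On the left, C7 carries one hydrogen and is joined to N2. N2 bears the formal plus charge and is joined to N8, which carries one hydrogen and the formal minus charge. In the other partner, C3 carries the four-membered ring, C4 carries the methyl group, and a double bond joins the two. On the right, the formal charges are gone, and you can walk around a new ring from C3 to C4, on to N8, then N2, then C7 and back to C3. Both C3 and C4 are drawn there as stereocentres, and N8 still has its hydrogen.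

You want three things from the calculation: the place of the transition state, the height of the barrier, and how far the bond changes have come at that saddle point. For what comes next, unless the sentence names something else, read every energy as electronic energy at B3LYP-D3(BJ)/def2-SVP in the gas phase and every barrier as measured from the complex of the two partners. In the same way, by bond order is meant the Wiberg bond order in the IAO basis.

Put your eye on the distances C7-C3 and N8-C4: once 1% of the stretch of the path in which the bonds change lies behind, the electronic energy at B3LYP-D3(BJ)/def2-SVP in the gas phase has come to 7.4 kcal/mol above the complex of the two partners; C7-C3 measures 2.68 Å (bond order 0.06), N8-C4 measures 2.73 Å (0.05).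

Where does the transition state lie? The transition state comes at 31% of the stretch of the path in which the bonds change.

How high is the barrier? The calculation gives an 11.7 kcal/mol barrier in electronic energy above the complex of the two partners at B3LYP-D3(BJ)/def2-SVP in the gas phase. Right beside it stands a 13.2 kcal/mol barrier in electronic energy above the complex of the two partners at ωB97M-V/def2-TZVP//B3LYP-D3(BJ)/def2-SVP in the gas phase.

How far have the bond changes come at the transition state? Judged by how far the bond changes have come at the transition state, 24% on average (under 40% early, over 60% late), the transition state is early; the per cent of the stretch says where it lies on the way, which is another measure. The path has a single stage.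

Now go back to the atoms of the new ring, and to C7-C3 and N8-C4 once again: once 96% of the stretch of the path in which the bonds change lies behind, the electronic energy at B3LYP-D3(BJ)/def2-SVP in the gas phase has come to 41.1 kcal/mol below the complex of the two partners; C7-C3 measures 1.56 Å (bond order 0.97), N8-C4 measures 1.73 Å (0.87). The path goes on beyond the point at 96% of that stretch: the energy there is still 15.2 kcal/mol above the minimum at the product end of the path. The whole step comes with a reaction energy of -56.3 kcal/mol in electronic energy between the minima at the two ends of the path at B3LYP-D3(BJ)/def2-SVP in the gas phase.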